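Two molecules stand on the left of the drawing. In `[CH3:9][OH:4]` a hydroxyl group sits on C9, with H4 on O4, and H9 is one of the hydrogens on C9. In `C[C:8](c1ccoc1)=[O:1]` the carbonyl carbon C8 bears a methyl group and a furan ring, and O1 is the carbonyl oxygen. The reaction as drawn is `[CH3:9][OH:4].C[C:8](c1ccoc1)=[O:1]>>[CH2:9]=[O:4].C[C@@H:8](c1ccoc1)[OH:1]`. The step drawn here, read from left to right, is an uncatalysed transfer of two hydrogens from an alcohol to a carbonyl group. Formaldehyde, `[CH2:9]=[O:4]`, and the alcohol `C[C@H:8]([OH:1])c1ccoc1` stand on the right, where C8 carries the former H9 and O1 carries the former H4. The methyl group and the furan ring stay on C8 throughout.

Read from the drawing, H9 moves from C9 to C8 and H4 moves from O4 to O1. So H9-C8 and H4-O1 form, while H9-C9 and O4-H4 break. C9-O4 rises to a double bond and C8-O1 drops to a single bond.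

From these structures the forecaster pictured the two hydrogens crossing in one cyclic arrangement of C9, H9, C8, O1, H4 and O4. Both transfers should pass over one saddle with no intermediate, giving a path in one stage. The forecaster reasoned that the step would have no strong driving force. The transition state should therefore sit near the middle of the path. The forecaster thought that the light proton H4 would move more readily than the hydride H9. O4-H4 should therefore change before H9-C9. The forecaster judged that the hydride shift would be the hard part and that it would carry the barrier between these neutral partners.

Now for the calculation. Unless something else is named, an energy here is an electronic energy at B3LYP-D3(BJ)/def2-SVP in the gas phase, and a barrier is counted from the complex of the two partners. Bond orders are Wiberg bond orders in the IAO basis and charges are IAO charges.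

Where does the transition state lie? The transition state lies at 44% of the stretch of the path in which the bonds change. The blind forecast that the transition state would be central holds: the four forming and breaking bonds have made 54% of their change in bond order at the transition state, on average: by that measure (under 40% early, over 60% late) it is central; where it lies on the way, in per cent of the stretch, is another measure.

H9 and H4 are the atoms to watch, and at 44% of the stretch of the path in which the bonds change the electronic energy at B3LYP-D3(BJ)/def2-SVP in the gas phase is 37.7 kcal/mol above the complex of the two partners, with H9-C8 at 1.36 Å (bond order 0.44), H4-O1 at 1.12 Å (0.52), H9-C9 at 1.33 Å (0.48), O4-H4 at 1.28 Å (0.35).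

The height of the climb comes out as a barrier in electronic energy above the complex of the two partners at ωB97M-V/def2-TZVP//B3LYP-D3(BJ)/def2-SVP in the gas phase that comes to 41.8 kcal/mol. Right beside it stands a barrier in electronic energy above the complex of the two partners at B3LYP-D3(BJ)/def2-SVP in the gas phase that comes to 37.7 kcal/mol. The blind forecast of 39.0 kcal/mol for the barrier in electronic energy above the complex of the two partners at B3LYP-D3(BJ)/def2-SVP in the gas phase came out 1.3 kcal/mol too high, which counts as a hit.

And do the bonds change together or one after the other? Along the path H4-O1 and H9-C8 change together. For the pair O4-H4 and H9-C9, the blind forecast that O4-H4 would change before H9-C9 along the path has the numbers leaning in its favour: the bond orders at the transition state put O4-H4 ahead, though not by enough on every measure for a firm call. As for the shape of the path, the forecast that the path would run in one stage holds: the path runs in one stage.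

Then C8 and O1 are the atoms to look at, and at 97% of the stretch of the path in which the bonds change the electronic energy at B3LYP-D3(BJ)/def2-SVP in the gas phase is 25.1 kcal/mol above the complex of the two partners, with H9-C8 at 1.12 Å (bond order 0.84), H4-O1 at 0.98 Å (0.79), H9-C9 at 1.82 Å (0.08), O4-H4 at 1.74 Å (0.08).

At 97% of that stretch the path is not yet at its end: the energy there lies 11.2 kcal/mol above the minimum at the product end of the path. The calculation gives a 13.9 kcal/mol reaction energy in electronic energy between the minima at the two ends of the path at B3LYP-D3(BJ)/def2-SVP in the gas phase.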